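What happens in the step `N#Cc1cccc([C:1]#[N+:6][O-:7])c1.CCO[C:4]#[CH:9]>>CCO[c:4]1[c:1](-c2cccc(C#N)c2)[n:6][o:7][cH:9]1`: how long are the two forming bonds at the transition state, where along the path does that state lie, and what does it cost to reach it?

The forecaster could see the structures, the bonds that change, the level, the medium and what was asked, and it could see no number of the calculation. The step drawn here, read from left to right, is a 1,3-dipolar cycloaddition of a nitrile oxide to an alkyne. Partner A is `N#Cc1cccc([C:1]#[N+:6][O-:7])c1`, which bears C1, N6 and O7, and partner B is `[CH:9]#[C:4]OCC`, which bears C4 and C9.

The drawing settles the connectivity. On the left, C1 carries the cyanophenyl ring and is triply bonded to N6, which has a formal positive charge, and O7 has a formal negative charge. C4 carries the ethoxy group and is triply bonded to C9, which carries the hydrogen. On the right, a five-membered ring runs through C4, C1, N6, O7 and C9. The two new bonds are C1-C4 and O7-C9. The cyano group on the phenyl ring is drawn alike on both sides.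

The forecaster reasoned that the ethoxy group on C4 would donate a lone pair into the triple bond and would make C9 the electron-rich end of the alkyne. It reasoned that the electron-withdrawing cyanophenyl ring should make C1 the electrophilic terminus of the dipole and O7 the nucleophilic one. The forecaster concluded that the pairing as drawn, C1 with C4 and O7 with C9, would be a mismatched one. A mismatch of this kind was expected to raise the barrier, since neither new bond would enjoy a strong polar head start. The forecaster concluded that the barrier should lie clearly above that of the matched pairing. The forecaster pictured C1-C4 as a little shorter than O7-C9 at the transition state, and it reasoned that both would stay far from their final lengths. It concluded that the transition state should lie on the early side.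

Now the calculation, taken question by question. Along the path the bonds change in one stage. The saddle point of the step carries a single imaginary frequency of 436i cm-1. Of the stretching of the two forming bonds in the imaginary mode, C1-C4 makes up 66%, and of the stretching of the two forming bonds in the imaginary mode, O7-C9 makes up 34%.

The geometry of the saddle point answers the question on lengths, one bond at a time. The optimised structure has C1-C4 at 2.24 Å at the transition state. The forecast of 2.22 Å for C1-C4 proved 0.02 Å too short, which counts as a hit. On the oxygen side of the new ring, the calculation places O7-C9 at 2.33 Å. The forecast of 2.32 Å for O7-C9 proved 0.01 Å too short, which counts as a hit. The path ends with C1-C4 at 1.44 Å at the product end of the path and O7-C9 at 1.35 Å.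

By bond order is meant the Wiberg bond order in the IAO basis, by charge the IAO charge, at B3LYP-D3(BJ)/def2-SVP. How far have the bonds come at the saddle point? The two new contacts show a bond order of 0.26 for C1-C4 at the transition state and a bond order of 0.21 for O7-C9. The bonds already present in the partners stand at a bond order of 1.45 for N6-O7, a bond order of 2.07 for C1-N6 and a bond order of 2.48 for C4-C9. C1-C4 has made 22% of its change in bond order, and O7-C9 has made 18% of its change in bond order. The two forming bonds have made 20% of their change in bond order on average. The blind forecast that the transition state would be early holds: this is an early transition state.

What do the frontier orbitals of the two partners look like? Partner A has the HOMO of partner A at -7.0 eV at B3LYP-D3(BJ)/def2-SVP and the LUMO of partner A at -2.3 eV at B3LYP-D3(BJ)/def2-SVP. Partner B has the HOMO of partner B at -6.5 eV at B3LYP-D3(BJ)/def2-SVP and the LUMO of partner B at 1.3 eV at B3LYP-D3(BJ)/def2-SVP. The gap from the HOMO of partner A to the LUMO of partner B at B3LYP-D3(BJ)/def2-SVP, 8.3 eV, is larger than the gap from the HOMO of partner B to the LUMO of partner A at B3LYP-D3(BJ)/def2-SVP, 4.2 eV.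

That leaves the cost of the step. Unless something else is named, an energy here is an electronic energy at ωB97M-V/def2-TZVP on geometries from B3LYP-D3(BJ)/def2-SVP in the gas phase and a barrier is counted from the complex of the two partners. The price of bending each partner into its shape at the saddle point comes in two parts: the electronic distortion energy of partner B at B3LYP-D3(BJ)/def2-SVP in the gas phase, 7.8 kcal/mol, is smaller than that of partner A, 17.3 kcal/mol. The 17.3 kcal/mol of electronic energy to distort partner A, the 7.8 kcal/mol of electronic energy to distort partner B and the electronic interaction energy of -14.8 kcal/mol between them add up to the barrier of 10.3 kcal/mol in electronic energy above the separated molecules at B3LYP-D3(BJ)/def2-SVP in the gas phase. The full step comes with a -81.7 kcal/mol reaction energy at ωB97M-V/def2-TZVP//B3LYP-D3(BJ)/def2-SVP in the gas phase, in electronic energy, between the minima at the two ends of the path. The climb to the saddle point comes out as a 21.5 kcal/mol barrier at ωB97M-V/def2-TZVP//B3LYP-D3(BJ)/def2-SVP in the gas phase, in electronic energy, above the complex of the two partners. The blind forecast of 16.0 kcal/mol for the barrier in electronic energy above the complex of the two partners at ωB97M-V/def2-TZVP//B3LYP-D3(BJ)/def2-SVP in the gas phase proved 5.5 kcal/mol too low.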